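`CC[C@@:1]1(CC(=O)OC)[CH2:4][C:2](=O)[O:7]1>>CC[C:1](CC(=O)OC)=[CH2:4].O=[C:2]=[O:7]`

`CC[C@@:1]1(c2cc(F)cc(F)c2)[CH2:4][C:2](=O)[O:7]1>>CC[C:1](c1cc(F)cc(F)c1)=[CH2:4].O=[C:2]=[O:7]`

As drawn, from left to right, either reaction is a loss of carbon dioxide from a beta-lactone ([2+2] cycloreversion to an alkene).

The single change between the two structures is the group on C1: the (methoxycarbonyl)methyl member carries a (methoxycarbonyl)methyl group there, and the 3,5-difluorophenyl member carries a 3,5-difluorophenyl ring. Each reactant is a beta-lactone with a four-membered ring. Going round that ring, C1 is bonded to C4, C4 is a methylene carbon bonded to C2, C2 is the carbonyl carbon, and O7 closes the ring from C2 back to C1. C1 also bears an ethyl group in both members. The changed group sits directly on C1, an atom that loses a bond in the reaction. In the (methoxycarbonyl)methyl member, a methylene carbon links C1 to a methyl ester group. In the 3,5-difluorophenyl member, a carbon of the benzene ring is bonded straight to C1, and the two fluorines stand on the ring positions meta to that carbon. In both reactions C4-C2 breaks and C1-O7 breaks, and no bond forms between atoms that were apart. C4-C1 rises to a double bond, and O7-C2 rises to a double bond. The products are carbon dioxide, made of C2, O7 and the carbonyl oxygen, and an alkene with a terminal methylene at C4; its other end, C1, keeps the ethyl group and the changed group.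

The kind of energy and the level stay the same throughout: electronic energy, at B3LYP-D3(BJ)/def2-SVP; at 1.0 kcal/mol or less a gap counts as too close to call; the geometries come from the gas phase for both media; a barrier means, for both members, the height above the reactant at its lowest located minimum. In the gas phase the barrier is 35.1 kcal/mol for the (methoxycarbonyl)methyl member and 34.0 kcal/mol for the 3,5-difluorophenyl member; the 3,5-difluorophenyl member's is the lower by 1.1 kcal/mol. In a conductor-like polarizable continuum model of acetonitrile one finds a barrier of 30.7 kcal/mol for the (methoxycarbonyl)methyl member and of 28.6 kcal/mol for the 3,5-difluorophenyl member; between the two lies a gap of 2.1 kcal/mol, the 3,5-difluorophenyl member being the lower. From the gas phase to the conductor-like model of acetonitrile the (methoxycarbonyl)methyl member's barrier moves by -4.4 kcal/mol and the 3,5-difluorophenyl member's by -5.4 kcal/mol; taken as the 3,5-difluorophenyl member's barrier less the (methoxycarbonyl)methyl member's, the gap is -1.1 kcal/mol in the gas phase and -2.1 kcal/mol in the conductor-like model of acetonitrile, a move of 1.0 kcal/mol. With 196 pairs of 106 reactions of this class counted, 4.3 kcal/mol is the median size of a barrier's move and 1.4 kcal/mol that of a gap's; eight of ten gaps move by 3.1 kcal/mol or less; counted over the 151 pairs whose gap is called in the gas phase: the same order in the conductor-like model of acetonitrile in 140, the other order in none, too close to call in 11; the count holds this pair too. If a further pair of this class is in question, the gap in the gas phase stands for the gap in the conductor-like model of acetonitrile, give or take 3.1 kcal/mol in eight cases of ten; a single barrier is another matter: its median move, 4.3 kcal/mol, is at least twice the gap's, 1.4 kcal/mol; how true the continuum model is lies outside these numbers. The gap of this pair moves by 1.0 kcal/mol, which lies within the 3.1 kcal/mol of eight in ten; and the order stands: the lower barrier is the 3,5-difluorophenyl member's in the gas phase and in the conductor-like model of acetonitrile.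

How often such an estimate holds was counted on some computed cases of the class; for further cases it may hold less often.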